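`CCOC(=O)N1CCC2(CC1)C[C:2](=[O:8])CO2.[MnH:6]<-1<-2(<-[P:5](C(C)C)(CC[NH:4]1CC[P:1]2(C(C)C)C(C)C)C(C)C)(<-[C-]#[O+])<-[C-]#[O+]`

A: The organic partner is a ketone: C2 carries O8 and sits in a five-membered ring that also holds an ether oxygen. That ring shares one carbon with a six-membered ring whose nitrogen bears an ethoxycarbonyl group.

B: Where is it bound?

A: Beside a manganese hydride complex, as this step shows: `CCOC(=O)N1CCC2(CC1)C[C:2](=[O:8])CO2.[MnH:6]<-1<-2(<-[P:5](C(C)C)(CC[NH:4]1CC[P:1]2(C(C)C)C(C)C)C(C)C)(<-[C-]#[O+])<-[C-]#[O+]>>CCOC(=O)N1CCC2(CC1)C[C@H:2]([O-:8])CO2.[Mn+:6]<-1<-2(<-[P:1](C(C)C)(C(C)C)CC[NH:4]2CC[P:5]1(C(C)C)C(C)C)(<-[C-]#[O+])<-[C-]#[O+]`. The two molecules lie together as a single complex at the start.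

B: What sits on the metal?

A: In the starting complex Mn6 bears two carbon monoxide ligands and an amine pincer with two diisopropylphosphino arms. Mn6 also carries H6, and N4 of the pincer carries H4.

B: How was this computed?

A: The neural network potential OrbMol v2 provided energies and coordinates. The complex was treated as a singlet throughout.

B: And what happens?

A: In kind, the step is a hydride transfer from manganese to a carbonyl carbon, which gives an ion pair. As the drawing has it, C2-H6 forms while Mn6-H6 breaks. The step ends at an ion pair, in which O8 is held by H4 on N4.

B: The forecaster saw the structures, the type of step, the method and a remark on the start, but no number. The forecaster judged H6 quite hydridic, on a manganese enriched by two strongly donating phosphine arms and a neutral amine, with the two carbon monoxide ligands withdrawing only some density. It reasoned that C2, in a strained five-membered ring and made more electrophilic through induction by the neighbouring ring oxygen, should accept hydride fairly readily. It expected an outer-sphere transfer, with O8 steadied by a hydrogen bond to H4 as charge built there. It held that separating charge is normally costly, but judged the cost bearable here, as the pair stays in contact, held by H4 and by attraction to the cationic metal, which also gains a vacant site. It expected a modest barrier and a slightly uphill outcome, with the new carbon-hydrogen bond offsetting most of the cost of the lost metal-hydrogen bond and the separated charge. It reasoned that the saddle point should come somewhat late, as the step is uphill and charge develops only as hydrogen leaves the metal. It also expected the distance from C2 to H6 to stay long there, given the soft, long-reaching nature of hydride transfer from a heavy metal.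

A: Now the calculation. At the saddle point C2-H6 is 1.64 Å. The guess of 1.58 Å for C2-H6 in the transition state lay 0.06 Å too short. Mn6-H6 is 1.71 Å at the transition state. The guess for Mn6-H6 at the saddle, 1.73 Å, proved 0.02 Å too long.

B: What about O8?

A: O8···H4 stands at 1.98 Å at the transition state. N4-H4 is 1.03 Å at the saddle point. At the transition state O8-C2 measures 1.24 Å.

B: And the pincer around the metal?

A: At the saddle point Mn6-N4 is 2.14 Å. Mn6-P1 is 2.29 Å in the transition state. At the saddle point Mn6-P5 reads 2.32 Å.

B: What stands after the step?

A: C2 carries the former H6, O8 is an alkoxide oxygen, and Mn6 keeps both carbon monoxide ligands and both phosphorus arms. It is not drawn, but at the end H6 is still held by Mn6 as well. Bond lengths at the start and the end are left out, as too few were checked.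

B: And the energies?

A: OrbMol v2 aims to copy ωB97M-V/def2-TZVPD, and a small network taught at that level on like steps corrected its electronic energies. Zero-point energy is not part of the electronic energies, while a hydrogen moves in this step. Energies are gas-phase electronic energy, counted from the starting form. The path crosses a saddle point 12.0 kcal/mol above the start. Only one starting conformer and arrangement of the partners was followed. For the barrier the guess, 12.0 kcal/mol, equals what was computed.

B: And the outcome?

A: Counted from the start, the final form is 7.0 kcal/mol higher. The profile gives 5.0 kcal/mol for the reverse step. The guess for end minus start, 5.0 kcal/mol, lay 2.0 kcal/mol too low.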